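`Cl[C:4]#[N+:9][O-:2].CO[C:5]1=[CH:7]CCC1=O`

Five atoms make up the ring in which the bonds change at the saddle point: O2, N9 and C4 of the chlorinated nitrile oxide `Cl[C:4]#[N+:9][O-:2]`, and C5 and C7 of the cyclic enone `CO[C:5]1=[CH:7]CCC1=O`. In the nitrile oxide, O2 carries the formal negative charge, N9 the positive one, and C4 bears the chlorine. In the other molecule, C5 carries the methoxy group and stands next to the carbonyl carbon, while C7 holds one hydrogen and continues into the methylene chain of the carbocycle. The product `CO[C@@:5]12C(=O)CC[C@@H:7]1[C:4](Cl)=[N:9][O:2]2` tells which contacts are needed. Two bonds form: C4-C7 is a new bond between the two carbon ends, and O2-C5 is a new bond that places a second oxygen on the carbon with the methoxy group. The triple bond C4-N9 drops to a double bond. The double bond C7-C5 drops to a single bond, which both rings of the product share. The formal charges on O2 and N9 are gone in the product, and C5 and C7 have become stereocentres.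

The saddle point and the minima on both sides of it were optimised at B3LYP-D3(BJ)/def2-SVP in the gas phase. Every other level is a single point on those structures. How high is the saddle point above the two separate molecules, and how does the number depend on the level that is named with it? For what comes next, energies are given in electronic energy at B3LYP-D3(BJ)/def2-SVP in the gas phase, unless something else is named, and a barrier is counted from the separated molecules. The geometry's own level yields a 0.1 kcal/mol barrier in electronic energy above the separated molecules at B3LYP-D3(BJ)/def2-SVP in the gas phase. With it belongs a reaction energy in electronic energy between the separate, relaxed molecules of the two sides at B3LYP-D3(BJ)/def2-SVP in the gas phase that comes to -50.3 kcal/mol.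

The basis set is exchanged while the name of the method stays: going from B3LYP-D3(BJ)/def2-SVP to B3LYP-D3(BJ)/def2-TZVP//B3LYP-D3(BJ)/def2-SVP, in electronic energy in the gas phase, raises the barrier, counted from the separated molecules, by 4.1 kcal/mol. The result is a 4.2 kcal/mol barrier in electronic energy above the separated molecules at B3LYP-D3(BJ)/def2-TZVP//B3LYP-D3(BJ)/def2-SVP in the gas phase. For the second hybrid with the same dispersion term, going from B3LYP-D3(BJ)/def2-SVP to PBE0-D3(BJ)/def2-TZVP//B3LYP-D3(BJ)/def2-SVP, in electronic energy in the gas phase, raises the barrier, counted from the separated molecules, by 5.5 kcal/mol. The single points there put the saddle point at a 5.6 kcal/mol barrier in electronic energy above the separated molecules at PBE0-D3(BJ)/def2-TZVP//B3LYP-D3(BJ)/def2-SVP in the gas phase. What does the Minnesota level say of the same structures? Here going from B3LYP-D3(BJ)/def2-SVP to M06-2X/6-311+G(d,p)//B3LYP-D3(BJ)/def2-SVP, in electronic energy in the gas phase, raises the barrier, counted from the separated molecules, by 6.2 kcal/mol. This corresponds to a 6.3 kcal/mol barrier in electronic energy above the separated molecules at M06-2X/6-311+G(d,p)//B3LYP-D3(BJ)/def2-SVP in the gas phase. Two range-separated levels remain. For one of them, going from B3LYP-D3(BJ)/def2-SVP to ωB97X-D/def2-TZVP//B3LYP-D3(BJ)/def2-SVP, in electronic energy in the gas phase, raises the barrier, counted from the separated molecules, by 9.5 kcal/mol. For the other, going from B3LYP-D3(BJ)/def2-SVP to ωB97M-V/def2-TZVP//B3LYP-D3(BJ)/def2-SVP, in electronic energy in the gas phase, raises the barrier, counted from the separated molecules, by 7.5 kcal/mol. Outside that comparison, ωB97M-V/def2-TZVP, which benchmarks usually find more accurate, gives this step a reaction energy of -57.7 kcal/mol on the same geometries. ωB97M-V/def2-TZVP also gives this step a barrier of 7.6 kcal/mol, though it may overshoot there.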